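Look at the reaction as drawn, `N[N:6](N)[CH2:9]C[NH:7][CH:2]=O>>C1[NH:7][CH2:9]1.N[N:6](N)[CH:2]=O`. Two bonds have to form, C9-N7 and N6-C2, and two have to break, C9-N6 and N7-C2. What does that do to the molecule? Read the left side. N6 carries two amino groups and is joined to the methylene carbon C9; a second carbon links C9 to N7, and N7 carries the formyl carbon C2. Now read the right side. C9 and N7 are joined directly, and with the other carbon they close a three-membered ring. C2 is now bonded to N6, which keeps its two amino groups. So the formyl group has changed nitrogen. Where do all four bond changes meet? In the same step: at the saddle point the reacting atoms C9, N7, C2 and N6 form a ring of four atoms.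

The saddle point and the minima on both sides were optimised at B3LYP-D3(BJ)/def2-SVP; each further level you meet today is a single point on those geometries. Two questions are open. How high is the barrier, and how far does that number differ from level to level? Unless something else is named, an energy here is an electronic energy at B3LYP-D3(BJ)/def2-SVP in the gas phase, and a barrier is counted from the minimum at the reactant end of the path. For this step the calculation gives a 95.9 kcal/mol barrier in electronic energy above the minimum at the reactant end of the path at B3LYP-D3(BJ)/def2-SVP in the gas phase. And the two ends of the path? They are separated by a reaction energy in electronic energy between the minima at the two ends of the path at B3LYP-D3(BJ)/def2-SVP in the gas phase that comes to 24.4 kcal/mol.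

Now take M06-2X/def2-TZVP. What does the single point return for this saddle point? You get a 99.3 kcal/mol barrier in electronic energy above the minimum at the reactant end of the path at M06-2X/def2-TZVP//B3LYP-D3(BJ)/def2-SVP in the gas phase. How large is the shift? Set against B3LYP-D3(BJ)/def2-SVP, M06-2X/def2-TZVP//B3LYP-D3(BJ)/def2-SVP raises the barrier, counted from the minimum at the reactant end of the path, by 3.3 kcal/mol, both in electronic energy in the gas phase. The ends of the path are separated here by a reaction energy in electronic energy between the minima at the two ends of the path at M06-2X/def2-TZVP//B3LYP-D3(BJ)/def2-SVP in the gas phase that comes to 22.7 kcal/mol.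

Then take ωB97M-V/def2-TZVP. Here the step shows a 97.7 kcal/mol barrier in electronic energy above the minimum at the reactant end of the path at ωB97M-V/def2-TZVP//B3LYP-D3(BJ)/def2-SVP in the gas phase. And the shift this time? Set against B3LYP-D3(BJ)/def2-SVP, ωB97M-V/def2-TZVP//B3LYP-D3(BJ)/def2-SVP raises the barrier, counted from the minimum at the reactant end of the path, by 1.8 kcal/mol, both in electronic energy in the gas phase. Last, the two ends of the path: you find a reaction energy in electronic energy between the minima at the two ends of the path at ωB97M-V/def2-TZVP//B3LYP-D3(BJ)/def2-SVP in the gas phase that comes to 24.3 kcal/mol.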